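Read from left to right, `C/[N:5]=[C:8](\N)[NH:3][C:2](=O)O>>[H]/[N:3]=[C:8](\N)[N:5](C)[C:2](=O)O` opens with a methyl group on N5, the nitrogen that carries the double bond to C8. The steps classed with this one are steps that start from one molecule, taken from two public data sets and computed anew; they share one pattern of bonds with it: a carbon-nitrogen bond forms, a carbon-nitrogen bond breaks, a carbon-nitrogen single bond becomes a double bond and a carbon-nitrogen double bond becomes a single bond. The class takes in which changing bonds share an atom and leaves out all else in a structure; in size the members go up to 9 non-hydrogen atoms. The reactant is a guanidine with a carboxyl group on one of its nitrogens. Its central carbon, C8, holds three nitrogens: N5; N3, which bears one hydrogen and the carboxyl carbon C2; and an unlabelled amino nitrogen. C2 carries a carbonyl oxygen and a hydroxyl group, and N3 is its one nitrogen neighbour. One bond forms and one breaks: C2-N5 forms, and N3-C2 breaks. In the same step, N3-C8 rises to a double bond and C8-N5 drops to a single bond. At the saddle point the reacting atoms C2, N3, C8 and N5 form a ring of four atoms. New in the product is the carboxyl group on N5, which now bears the methyl group and C2 and is singly bonded to C8, while N3 bears its hydrogen and the double bond to C8. Gas phase, electronic energies, barriers from the minimum at the reactant end of the path; the geometries come from B3LYP-D3(BJ)/def2-SVP. From B3LYP-D3(BJ)/def2-SVP to ωB97M-V/def2-TZVP this step's barrier goes from 33.0 kcal/mol to 32.3 kcal/mol: by -0.7 kcal/mol. Among the 83 steps of its class computed alike the median move is -0.6 kcal/mol; between -2.2 kcal/mol and +4.5 kcal/mol lie eight of ten: this step lies inside that span. The class moves by -0.6 kcal/mol in the median, by less than its allowance; on a single step the median may help or not; what carries over to a next step computed alike is the barrier at B3LYP-D3(BJ)/def2-SVP plus the class's median, with an allowance of 5.1 kcal/mol, as an estimate of the barrier at ωB97M-V/def2-TZVP: eight of ten or more of the counted steps lay inside. With nothing added this step's barriers at B3LYP-D3(BJ)/def2-SVP and at ωB97M-V/def2-TZVP lie 0.7 kcal/mol apart; once the median is added the distance is 0.1 kcal/mol (the sum: 32.4 kcal/mol): within the allowance. The 83 steps counted include this step.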